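`O=CO[CH2:12][N:1]=[CH2:11]>>[O-]/C=[O+]/[CH-:12][NH+:1]=[CH2:11]` is the first reaction, and `C/[C:8](N)=[N:4]/[NH:2][N:13]=[O:3]>>C[C:8]1(N)[O:3][n:13]2[n:4]1[nH:2]2` is the second reaction. Which of the two has the higher barrier, the shift of a hydrogen from carbon to the neighbouring nitrogen in the formate ester or the ring closure of the nitroso compound, and does the answer in electronic energy still stand in free energy?

Take the first reaction and read it the way one reads any scheme: what is attached to what. The starting material `[CH2:11]=[N:1][CH2:12]OC=O` is an open chain with two functional groups. At one end sits a formate ester: a formyl carbon with its own hydrogen, a carbonyl oxygen and an ester oxygen. The ester oxygen is attached to C12, a methylene carbon that carries H12 and one other hydrogen. C12 is also bonded to N1, and N1 is doubly bonded to C11, a terminal methylene group. The other end of the chain is an imine. N1 has no hydrogen at the start. Counting hydrogens off the drawing gives one on the formyl carbon, two on C12 and two on C11: five bonds to hydrogen, all of them to carbon.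

Now the change. C12-H12 breaks and N1-H12 forms. C12 and N1 are direct neighbours. H12 moves from one atom to the atom next door, and no other atom changes its partners. In the product `[CH2:11]=[NH+:1][CH-:12]/[O+]=C/[O-]` N1 carries the former H12 and a formal positive charge, and it is still drawn with its double bond to C11. C12 is left with one hydrogen and a formal negative charge. The drawing also rewrites the ester: the oxygen on C12 now bears a positive charge and a double bond to the formyl carbon, and the former carbonyl oxygen is drawn singly bonded with a negative charge. Four formal charges stand in a molecule that had none, and the chain is still open.

The second reaction starts from `C/[C:8](N)=[N:4]/[NH:2][N:13]=[O:3]`. C8 is the carbon at the centre: it carries a methyl group and an amino group and is doubly bonded to N4. N4 is bonded to N2, which bears one hydrogen, N2 is bonded to N13, and N13 is doubly bonded to O3. That is a nitroso group at the end of a chain of three nitrogens. Counting hydrogens off the drawing gives three on the methyl group, two on the amino group and one on N2: six bonds to hydrogen.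

C8-O3 forms and N13-N4 forms. C8-N4 drops to a single bond, and N13-O3 drops to a single bond too. The product `C[C:8]1(N)[O:3][n:13]2[nH:2][n:4]21` is bicyclic. One ring has four members, a carbon, an oxygen and two nitrogens, and the other has three members, all nitrogen; the two rings share a nitrogen-nitrogen bond. C8 ends up with four single bonds: to the methyl group, to the amino group, to O3 and to N4. All six hydrogens stay where they were.

Side by side, the two schemes have some things in common. Each starts from a single open-chain molecule with a carbon-nitrogen double bond, and each gives a single isomer of it. The differences are plain too. One moves a hydrogen and leaves the skeleton alone; the other ties heavy atoms into two rings and leaves every hydrogen alone. One ends with formal charges on four atoms, the other with none. One contains a formate ester, the other a chain of three nitrogens capped by oxygen. Sorted by what the changing bonds touch, one or more of the bonds that form or break in the first reaction end at a hydrogen atom, in the second reaction none does; both start from one molecule and end as one.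

All barriers here stand at ωB97M-V/def2-TZVP on geometries from B3LYP-D3(BJ)/def2-SVP in the gas phase; each barrier is counted from the minimum at the reactant end of the path. Zero-point and thermal terms come from a frequency calculation at B3LYP-D3(BJ)/def2-SVP, at 298.15 K. The barrier of the first reaction, kind by kind, in kcal/mol: 71.0 (electronic energy), 67.1 (with zero-point energy), 67.1 (enthalpy), 66.9 (free energy, harmonic, 1 atm), 67.1 (free energy, low modes after Grimme, 1 M). The barrier of the second reaction, kind by kind, in kcal/mol: 68.6 (electronic energy), 66.4 (with zero-point energy), 66.3 (enthalpy), 66.7 (free energy, harmonic, 1 atm), 66.6 (free energy, low modes after Grimme, 1 M). From 1 atm to 1 M neither free-energy barrier moves: in each reaction one species becomes one saddle point. The low modes' treatment after Grimme moves the first reaction's barrier by +0.2 and the second's by -0.1 kcal/mol in the last step, apart from the standard state.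

With H12 on the move in one scheme and all hydrogens at rest in the other, adding zero-point energy moves the first reaction's barrier by -3.9 and the second reaction's by -2.2 kcal/mol: the first reaction's step is the lower by 1.7 kcal/mol. Counting the bonds to hydrogen off the drawings gave five and six, and the first reaction has five modes above 2,500 cm-1 in the reactant and four at the saddle point; the second has six and six; in both the first count equals the number of bonds to hydrogen atoms. C12-H12 is the bond that breaks in the hydrogen shift, and of the two zero-point steps the modes above 2,500 cm-1 give -4.0 in the first reaction and +0.1 kcal/mol in the second, 4.1 kcal/mol apart, the lower in the first reaction; all other modes together give +0.1 in the first and -2.3 kcal/mol in the second. The zero-point step is the lower where a hydrogen is among the atoms whose bonds form or break, as in 79 of 100 pairs of this kind. The modes above 2,500 cm-1 are the stretches of the bonds to hydrogen; in the first reaction the hydrogen whose bond breaks has no such stretch at the saddle point, and that stretch's zero-point energy comes off the barrier. H12 goes from carbon to nitrogen within one molecule, and -3.9 kcal/mol is the first reaction's zero-point step; the 624 reactions from one molecule, where a hydrogen goes from carbon to nitrogen, have a median of -3.9, with the first tenth at -4.9 and the last at -3.1 kcal/mol: it lies between the two tenths. In the nitroso compound C8-O3 forms and N13-N4 forms among heavy atoms alone, and -2.2 kcal/mol is the second reaction's zero-point step; the 2,894 reactions from one molecule with no hydrogen among the atoms whose bonds form or break, whose changing bonds close a ring of four, have a median of -1.9, with the first tenth at -3.3 and the last at -0.8 kcal/mol: it lies between the two tenths. For the hydrogen shift set against the ring closure, in electronic energy the first reaction's barrier is the higher by 2.4 kcal/mol; in free energy (low modes after Grimme, 1 M) the two lie within 1.0 kcal/mol of each other: the gap has closed to within that mark.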